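How far along its path does the saddle point of this step lie, and does that go with what other steps of its kind do?

Let us start with the drawing: `[BH3-:6][NH3+:9].FC(F)(F)[C:3](C1OCCO1)=[O:2]>>[BH2:6][NH2:9].FC(F)(F)[C@@H:3](C1OCCO1)[OH:2]`. The left side holds two molecules. In `[BH3-:6][NH3+:9]` the boron B6 and the nitrogen N9 are joined directly, B6 carries a formal negative charge and N9 a formal positive one. Each of these two atoms bears three hydrogens, and we single out one on each: H6 on B6 and H9 on N9. Beyond each other, these two atoms bear hydrogens and nothing else.

The partner is `FC(F)(F)[C:3](C1OCCO1)=[O:2]`. Its carbonyl carbon C3 is double-bonded to O2 and bears two groups. One is the trifluoromethyl group, attached through its carbon, which carries three fluorines. The other is a ring, attached through its carbon that stands between two ring oxygens. That ring, as drawn, has five members: three carbons and two oxygens. O2 is bonded to C3 and to nothing else.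

The step drawn here, read from left to right, is a transfer of two hydrogens from an amine borane to a carbonyl group.

Now follow the labels through to the right side. H9-N9 breaks and H9-O2 forms, so the hydrogen from nitrogen ends up on oxygen. B6-H6 breaks and H6-C3 forms, so the hydrogen from boron ends up on carbon. Two bonds form and two break, all in the same step. C3-O2 drops to a single bond, and C3 then carries four substituents: the former H6, O2, the trifluoromethyl group and the ring. The product `[OH:2][C@H:3](C1OCCO1)C(F)(F)F` therefore has a hydroxyl group at O2, with the trifluoromethyl group and the ring still in their places on C3. In the other product, `[BH2:6][NH2:9]`, H9 and H6 are gone: B6 and N9 each keep two hydrogens, they stay joined, and as drawn neither carries a formal charge.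

The four bonds to watch along the path from one side of the drawing to the other are therefore H9-O2, H6-C3, H9-N9 and B6-H6.

Energies are electronic, at B3LYP-D3(BJ)/def2-SVP in the gas phase, counted from the complex of the two partners; how far a bond has come means the share made of its change in Wiberg bond order between the path's two ends. This step's barrier is 3.2 kcal/mol and its reaction energy -26.3 kcal/mol. At the saddle point H9-O2 measures 1.52 Å (bond order 0.19), H6-C3 measures 1.42 Å (bond order 0.38), H9-N9 measures 1.09 Å (bond order 0.70) and B6-H6 measures 1.35 Å (bond order 0.53). At the saddle point the four forming and breaking bonds have come 31% of their way on the mean; its class, 235 steps computed alike, has a median of 38%, with eight of ten from 34% to 40%: this step lies under the lower end of that span. Cut in two at their median reaction energy, -17.5 kcal/mol, these steps part so: the more downhill half has its saddle points at a median of 36%, the other half at 39%: in this class the bonds have come less far at the saddle points of the more downhill steps; this step is of the more downhill half. Over 167 classes computed alike the classes' saddle points lie at a median of 26% in the most downhill third of the classes, by their median reaction energies (-107.9 kcal/mol to -35.0 kcal/mol), of 39% in the middle third and of 51% in the third at the uphill end (-7.8 kcal/mol to +38.4 kcal/mol); this step's class, at -17.5 kcal/mol, stands in the middle third; for related steps textbooks know this direction, the more downhill the earlier the saddle point, as the Hammond postulate. A next step of this step's class has 4 points to allow for around the class's median: eight of ten or more of its steps keep within that; less far the more downhill that next step is.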